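The structures as drawn are `C(C)OCCOC(/C(C#N)=C(/C)N(C[C@H]1COCC1)[C:7](=[O:9])[O:6][C:4]([CH3:5])(C)C)=O>>[OH:9][C:7](=[O:6])N(C[C@@H]1CCOC1)/C(C)=C(/C#N)C(=O)OCCOCC.[C:4](C)(C)=[CH2:5]`. C7 is a carbonyl carbon with three neighbours: the doubly bonded O9, the singly bonded O6 and a nitrogen. That nitrogen also carries a methylene linked to a ring ether, and an alkene carbon whose partner bears a cyano group and an ester group. O6 joins C7 to C4, a tertiary carbon with two methyl groups and C5, a third methyl carbon. H5 is one of the hydrogens on C5.

Read left to right, the step is a loss of isobutene from a tert-butyl carbamate.

Which bonds have to change? O9-H5 forms, while O6-C4 and C5-H5 break. In the product, O9 carries the former H5 and O6 is the carbonyl oxygen: C7-O9 drops to a single bond and C7-O6 rises to a double bond. C4-C5 rises to a double bond in the alkene.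

How long are the three bonds that form or break, and does C5-H5 stretch as much as O6-C4? For the two that break, the computation shows an O6-C4 separation of 1.47 Å in the path's first minimum and C5-H5 measuring 1.09 Å at the reactant end. The new bond comes out with O9-H5 at 0.98 Å at the path's product end. At the saddle point, the optimised structure has 1.44 Å for O9-H5 and 2.29 Å for O6-C4 and 1.25 Å for C5-H5 in the transition state.

What do the bond orders add to these distances? Throughout, the Wiberg bond orders were computed with GFN2-xTB. The two bonds to H5 carry a bond order of 0.26 for O9-H5 at the saddle point and a bond order of 0.55 for C5-H5. The carbon-oxygen bond that breaks has a bond order of 0.13 for O6-C4. The three bonds drawn as changing between single and double carry a bond order of 1.36 for C7-O9, a bond order of 1.49 for C7-O6 and a bond order of 1.37 for C4-C5.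

How high is the barrier, and where does the step finish? Values are gas-phase electronic energy, measured from the starting minimum. The source of coordinates and energies is a neural network potential, OrbMol v2. The potential approximates ωB97M-V with def2-TZVPD. Every electronic energy holds a correction from a small network taught on related steps at the potential's target DFT level. For this step the calculation yields a 42.1 kcal/mol barrier. The energy balance of the step is a reaction energy that comes to 16.7 kcal/mol between the minima at either end, where the products lie together as one complex. A single initial conformer underlies the barrier. Electronic energies contain no zero-point energy, and a hydrogen moves in this step.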